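`C[C:7]#[N+:4][O-:6].O=[N+]([O-])c1ccc([C:1](c2ccccc2)=[S:3])cc1`

Two bonds have to be made here, C7-S3 and O6-C1, and the reaction as drawn is `C[C:7]#[N+:4][O-:6].O=[N+]([O-])c1ccc([C:1](c2ccccc2)=[S:3])cc1>>C[C:7]1=[N:4][O:6][C@@:1](c2ccccc2)(c2ccc([N+](=O)[O-])cc2)[S:3]1`. The step drawn here, read from left to right, is a 1,3-dipolar cycloaddition of a nitrile oxide to a thiocarbonyl group. On the left stands the nitrile oxide, a chain of C7, N4 and O6 with a methyl group on C7, a formal positive charge on N4 and a formal negative charge on O6. On the right stands the thiocarbonyl partner: S3 is double-bonded to C1, and C1 carries a plain phenyl ring and a second phenyl ring with a nitro group on it. No bond to either ring changes as drawn, and the methyl group stays where it is. Nothing has to be broken outright. S3-C1 drops to a single bond, and C7-N4 goes from triple to double. C7 ends up joined to S3 and O6 to C1, so a ring closes through C7, N4, O6, C1 and S3, five atoms in all. In the drawn product C1 holds O6, S3 and both phenyl rings, and the formal charges on N4 and O6 are gone.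

What I want from the path is how high it goes and how the two new bonds come in. For the numbers in this account, unless something else is named, an energy here is an electronic energy at B3LYP-D3(BJ)/def2-SVP in the gas phase, and a barrier is counted from the complex of the two partners. By bond order is meant the Wiberg bond order in the IAO basis.

The atoms to watch are C7 and S3, and O6 and C1. In the calculation, at 24% of the stretch of the path in which the bonds change the electronic energy at B3LYP-D3(BJ)/def2-SVP in the gas phase is 9.2 kcal/mol above the complex of the two partners, with C7-S3 at 2.44 Å (bond order 0.23), O6-C1 at 2.52 Å (0.13). On the way to C7-S3 and O6-C1, where does the transition state lie? The transition state lies at 31% of the stretch of the path in which the bonds change. How far have C7-S3 and O6-C1 got at that point? The two forming bonds have made 25% of their change in bond order at the transition state, on average: by that measure (under 40% early, over 60% late) it is early; where it lies on the way, in per cent of the stretch, is another measure. And how high does the path go on the way to these two bonds? The calculation finds a barrier of 9.5 kcal/mol in electronic energy above the complex of the two partners at B3LYP-D3(BJ)/def2-SVP in the gas phase. Beside it stands a barrier of 11.8 kcal/mol in electronic energy above the complex of the two partners at ωB97M-V/def2-TZVP//B3LYP-D3(BJ)/def2-SVP in the gas phase.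

Do C7-S3 and O6-C1 change together or one after the other? Along the path O6-C1 lags behind C7-S3. In the computed path, C7-S3 reaches half of its change at 42% of the stretch of the path in which the bonds change, and O6-C1 reaches half of its change at 65% of that stretch. Along the path the bonds change in one stage.

Now back to C7 and S3, and to O6 and C1, once more. The optimised path has it that at 74% of the stretch of the path in which the bonds change the electronic energy at B3LYP-D3(BJ)/def2-SVP in the gas phase is 6.1 kcal/mol below the complex of the two partners, with C7-S3 at 1.86 Å (bond order 0.91), O6-C1 at 1.92 Å (0.57). At 74% of that stretch the path is not yet at its end: the energy there lies 18.3 kcal/mol above the minimum at the product end of the path. The step has a reaction energy in electronic energy between the minima at the two ends of the path at B3LYP-D3(BJ)/def2-SVP in the gas phase that comes to -24.4 kcal/mol. With the geometries unchanged, a better level, ωB97M-V/def2-TZVP, gives this step a reaction energy of -35.6 kcal/mol.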